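We put the reaction on the board, `c1([c:8](c2c(-c3ccccc3)csc2[nH]c1=O)[O-:4])N(C)C.[CH3:3][Br:1]>>c1sc2c(c1-c1ccccc1)[c:8](c(N(C)C)c([nH]2)=O)[O:4][CH3:3].[Br-:1]`, and name the two bonds that change as drawn: O4-C3 forms and C3-Br1 breaks. In the reactants O4 carries the formal negative charge, and C3 is bonded to Br1 and three hydrogens. In the products O4 is bonded to C8 and C3, and Br1 is a bromide anion.

The change drawn is an SN2 attack on an alkyl halide by an aryloxide.

Now we ask two plain questions of the saddle point between these pictures. How high is it? And when we say "the barrier", which kind of energy do we mean, and from which zero do we count? We need a convention before we write anything down. Here gas-phase electronic energy is meant, measured from the isolated molecules, if nothing else is said. The source of structures and energies is a neural network potential, OrbMol v2.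

We begin with the barest count, and this step has a barrier of 3.7 kcal/mol in electronic energy above the separate molecules. Let us now change the kind of energy. In the treatment after Grimme, each vibration's entropy lies between that of a harmonic oscillator and that of a free rotor, the softer the vibration the closer to the rotor, while zero-point energy and enthalpy stay harmonic. With that treatment in place, free energy (298 K, 1 atm, Grimme's treatment of low modes) in place of electronic energy raises the barrier counted from the separated molecules by 12.4 kcal/mol. On this count the step has a barrier of 16.1 kcal/mol in free energy above the separate molecules. A single initial conformer lies behind the barrier.

Next we turn to the zero. Do we count from the two molecules apart, or from the two partners lying together on the reactant side? Here the electronic barrier is 11.5 kcal/mol higher from the complex of the two partners than from the isolated molecules. We write that second number on the board as well: this step has a barrier of 15.2 kcal/mol in electronic energy above the complex of both partners. We keep this zero and change the kind of energy once more, and the step has a barrier of 17.3 kcal/mol in free energy above the two partners' complex. The potential was trained to match ωB97M-V/def2-TZVPD.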